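I begin with the drawing: `COc1cccc([C:2]2=[C:1](C)[CH2:4][C:5](=[O:8])[CH2:9]2)c1>>COc1cccc([C:2]([C:1](C)=[CH2:4])=[CH2:9])c1.[C-:5]#[O+:8]`. C2 carries an aryl ring, and that ring bears a methoxy group. C1 carries a methyl group. C4 and C9 are methylene carbons, and each is bonded to the carbonyl carbon C5. The ring that holds the ketone has five members. The step drawn here, read from left to right, is a cheletropic loss of carbon monoxide from a cyclic ketone to a diene. I fix the bookkeeping now. Two bonds break, C4-C5 and C9-C5. C4-C1 rises to a double bond. C2-C9 rises to a double bond. C1-C2 drops to a single bond.

What should such a step look like from the structures alone? The forecaster reasoned that the ring opening would be hard. It argued that two strong carbon-carbon single bonds would have to weaken before the conjugation of the diene and the triple bond of carbon monoxide developed. It reasoned that the methyl group on C1 and the aryl group on C2 would stabilize the growing diene and trim the barrier. The forecaster judged the two breaking bonds to be unequal. It reasoned that cleaving C4-C5 would put allyl-like character on C4, C1 and C2, with the aryl group on an end of that unit. It thought that cleaving C9-C5 would leave the aryl group on the central position, a less helpful place. The forecaster expected C4-C5 to lengthen earlier than C9-C5, in a single passage through one transition state. It expected that transition state to lie roughly midway, because the step should run uphill with bond breaking dominant.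

Now I turn to the calculation. Barriers are counted from the minimum at the reactant end of the path; unless something else is named they are given in electronic energy, in the gas phase, at B3LYP-D3(BJ)/def2-SVP. By bond order is meant the Wiberg bond order in the IAO basis, by charge the IAO charge.

I watch C4-C5 and C9-C5 on the climb. 27% into the stretch of the path in which the bonds change, the electronic energy at B3LYP-D3(BJ)/def2-SVP in the gas phase stands at 41.8 kcal/mol above the minimum at the reactant end of the path; C4-C5 is 1.89 Å long (bond order 0.72), C9-C5 is 1.78 Å long (0.78).

Where does the transition state lie? The transition state comes at 52% of the stretch of the path in which the bonds change. The blind forecast that the transition state would be central holds: judged by how far the bond changes have come, the transition state is central.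

The barrier is the next number I want. The climb comes out as a barrier of 56.2 kcal/mol in electronic energy above the minimum at the reactant end of the path at B3LYP-D3(BJ)/def2-SVP in the gas phase. Beside it stands a barrier of 57.8 kcal/mol in electronic energy above the minimum at the reactant end of the path at ωB97M-V/def2-TZVP//B3LYP-D3(BJ)/def2-SVP in the gas phase. The blind forecast of 44.0 kcal/mol for the barrier in electronic energy above the minimum at the reactant end of the path at B3LYP-D3(BJ)/def2-SVP in the gas phase came out 12.2 kcal/mol too low.

Do C4-C5 and C9-C5 change together or one after the other? C4-C5 is half changed at 45% of the stretch of the path in which the bonds change, and C9-C5 is half changed at 48% of that stretch. At the transition state, C4-C5 and C9-C5 are about equally far along. As to the sequence, the blind forecast that C4-C5 would change before C9-C5 along the path stays open: the calculation does not settle it. The forecast that the path would run in one stage holds: along the path the bonds change in one stage.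

I check C4-C5 and C9-C5 once more. 75% into the stretch of the path in which the bonds change, the electronic energy at B3LYP-D3(BJ)/def2-SVP in the gas phase stands at 49.2 kcal/mol above the minimum at the reactant end of the path; C4-C5 is 2.41 Å long (bond order 0.15), C9-C5 is 2.35 Å long (0.16).

The point at 75% of that stretch is not the path's end: its energy stands 18.5 kcal/mol above the minimum at the product end of the path. The calculation gives a reaction energy of 30.7 kcal/mol in electronic energy between the minima at the two ends of the path at B3LYP-D3(BJ)/def2-SVP in the gas phase. With the geometries unchanged, a better level, ωB97M-V/def2-TZVP, gives this step a reaction energy of +25.7 kcal/mol.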